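`COc1cccc(-c2cc[c:6]([N:5]=[N+:8]=[N-:2])[n:9]c2)c1`

The azide group sits on C6 of a pyridine ring, and the ring nitrogen N9 is the direct neighbour of C6. The other ring neighbour of C6 is a carbon bearing a hydrogen, and C6 itself bears no hydrogen. Across the ring from C6, the pyridine carries a meta-methoxyphenyl group, attached through a carbon-carbon bond between the two rings. The step as drawn: `COc1cccc(-c2cc[c:6]([N:5]=[N+:8]=[N-:2])[n:9]c2)c1>>COc1cccc(-c2cc[c:6]3[n:5][n:8][n:2][n:9]3c2)c1`. The step drawn here, read from left to right, is an azide-tetrazole ring closure.

Reading the azide chain outward from the pyridine, it runs C6, N5, N8, N2, with N2 at the free end. The formal charges are all on this chain: plus on N8, minus on N2. N9 is drawn as a plain pyridine nitrogen with two ring neighbours and no substituent. The atoms that meet are N2 and N9, and both belong to the same molecule: one reactant, one product, and the free end of the chain closes onto the ring nitrogen.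

Now the bonds. N9-N2 forms, and it is the one new bond of the step. C6-N5, a single bond in the azide as drawn, gains double-bond character. N8-N2, drawn double in the azide, ends up as a bond of the new ring, as does N5-N8, which loses double-bond character.

The product, `COc1cccc(-c2cc[c:6]3[n:5][n:8][n:2][n:9]3c2)c1`, has a new five-membered ring made of C6, N5, N8, N2 and N9, which shares C6 and N9 with the six-membered ring. N9 now bears three ring bonds, and no formal charge is drawn anywhere. The methoxyphenyl group carries no changed bond.

Both barriers are electronic energies in the gas phase, counted from the reactant at its lowest located minimum, on geometries from B3LYP-D3(BJ)/def2-SVP. -0.4 kcal/mol: by so much this step's barrier moves from B3LYP-D3(BJ)/def2-SVP, 20.6 kcal/mol, to ωB97M-V/def2-TZVP, 20.2 kcal/mol. In its class, 355 steps computed alike, the same change comes to -0.4 kcal/mol in the median and to between -1.0 kcal/mol and +0.8 kcal/mol in eight of ten: this step lies inside that span. Between B3LYP-D3(BJ)/def2-SVP and ωB97M-V/def2-TZVP the class's median move is small, -0.4 kcal/mol: on a next step of this class computed alike it is the allowance that counts: 1.2 kcal/mol around the barrier at B3LYP-D3(BJ)/def2-SVP with the median added, as in eight of ten or more of these steps. Tried on this step: 20.2 kcal/mol expected, 20.2 kcal/mol found at ωB97M-V/def2-TZVP: off by 0.0 kcal/mol, inside the allowance.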